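A: Take the bonds in `COC(=O)c1ccc(/[N:9]=[CH:6]/[N-:4][N+:5]#[C:1]C)cc1>>COC(=O)c1ccc(-[n:9]2[c:1](C)[n:5][n:4][cH:6]2)cc1`. C1-N9 is the bond to make, and the drawing breaks none outright. C6-N9 drops to a single bond, N4-C6 gains double-bond character, and C1-N5 goes from triple to double as drawn.

B: What ends up joined to what?

A: C1 carries the methyl group and N9 carries the benzene ring with the ester group. Joining these two ends of the chain closes a ring. The product holds a five-membered ring with three nitrogen atoms. The step drawn here, read from left to right, is a ring closure of an N-imidoyl nitrile imine to a 4H-1,2,4-triazole.

B: How high is the saddle point, and how much does that number depend on what we call the barrier?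

A: Fix the convention. What follows is electronic energy at ωB97M-V/def2-TZVP on geometries from B3LYP-D3(BJ)/def2-SVP in the gas phase, with each barrier counted from the reactant at its lowest located minimum, wherever nothing else is named. The ring closure meets a 4.8 kcal/mol barrier above the reactant at its lowest located minimum, in electronic energy at ωB97M-V/def2-TZVP//B3LYP-D3(BJ)/def2-SVP in the gas phase.

B: Move on from the bare electronic energy. What does zero-point energy do to it?

A: In the calculation the step has a 4.3 kcal/mol barrier above the reactant at its lowest located minimum, in electronic energy with zero-point energy at ωB97M-V/def2-TZVP//B3LYP-D3(BJ)/def2-SVP in the gas phase.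

B: And enthalpy?

A: The saddle point then shows a 3.7 kcal/mol barrier above the reactant at its lowest located minimum, in enthalpy at ωB97M-V/def2-TZVP//B3LYP-D3(BJ)/def2-SVP in the gas phase.

B: Free energy next, with every vibration harmonic?

A: Then the climb comes out as a 5.6 kcal/mol barrier above the reactant at its lowest located minimum, in free energy (harmonic, 1 atm) at ωB97M-V/def2-TZVP//B3LYP-D3(BJ)/def2-SVP in the gas phase.

B: What are low modes after Grimme?

A: The entropy of each vibration is taken between that of a harmonic oscillator and that of a free rotor, closer to the rotor the softer the vibration, and the other vibrational terms stay harmonic.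

B: What barrier comes with that treatment?

A: It gives a 5.0 kcal/mol barrier above the reactant at its lowest located minimum, in free energy (low modes after Grimme, 1 atm) at ωB97M-V/def2-TZVP//B3LYP-D3(BJ)/def2-SVP in the gas phase.

B: The standard state is the last variable.

A: With harmonic vibrations the saddle point carries a 5.6 kcal/mol barrier above the reactant at its lowest located minimum, in free energy (harmonic, 1 M) at ωB97M-V/def2-TZVP//B3LYP-D3(BJ)/def2-SVP in the gas phase. With the low-mode treatment it carries a 5.0 kcal/mol barrier above the reactant at its lowest located minimum, in free energy (low modes after Grimme, 1 M) at ωB97M-V/def2-TZVP//B3LYP-D3(BJ)/def2-SVP in the gas phase.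

B: Now the same geometries, other levels?

A: With the saddle point and the minima on both sides kept as optimised at B3LYP-D3(BJ)/def2-SVP, the barrier in electronic energy above the reactant at its lowest located minimum in the gas phase comes to 6.2 kcal/mol at B3LYP-D3(BJ)/def2-SVP, 6.5 kcal/mol at M06-2X/6-311+G(d,p), 6.3 kcal/mol at PBE0-D3(BJ)/def2-SVP, 6.1 kcal/mol at ωB97X-D/def2-TZVP and 4.8 kcal/mol at ωB97M-V/def2-TZVP.

B: And each against the level of the geometry itself?

A: In electronic energy in the gas phase, the change from B3LYP-D3(BJ)/def2-SVP to M06-2X/6-311+G(d,p)//B3LYP-D3(BJ)/def2-SVP moves the barrier, counted from the reactant at its lowest located minimum, by 0.3 kcal/mol: the two values count as about the same. Next in line, in electronic energy in the gas phase, the change from B3LYP-D3(BJ)/def2-SVP to PBE0-D3(BJ)/def2-SVP//B3LYP-D3(BJ)/def2-SVP moves the barrier, counted from the reactant at its lowest located minimum, by 0.1 kcal/mol: the two values count as about the same. Finally, in electronic energy in the gas phase, the change from B3LYP-D3(BJ)/def2-SVP to ωB97X-D/def2-TZVP//B3LYP-D3(BJ)/def2-SVP moves the barrier, counted from the reactant at its lowest located minimum, by 0.1 kcal/mol: the two values count as about the same.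

B: Any continuum solvents?

A: For the first of them, the barrier, counted from the reactant at its lowest located minimum, moves by 0.9 kcal/mol on the way from the gas phase into a conductor-like polarizable continuum model of acetonitrile, at B3LYP-D3(BJ)/def2-SVP, in electronic energy: the two values count as about the same. For the second, the barrier, counted from the reactant at its lowest located minimum, moves by 0.5 kcal/mol on the way from the gas phase into a conductor-like polarizable continuum model of toluene, at B3LYP-D3(BJ)/def2-SVP, in electronic energy: the two values count as about the same. Then, the barrier, counted from the reactant at its lowest located minimum, moves by 0.6 kcal/mol on the way from the gas phase into the SMD (solvation model based on density) continuum model of toluene, at B3LYP-D3(BJ)/def2-SVP, in electronic energy: the two values count as about the same.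

B: Where does the step lead?

A: The closure ends with a -47.4 kcal/mol reaction energy between the minima at the two ends of the path, in electronic energy at B3LYP-D3(BJ)/def2-SVP in the gas phase. The same minima show a -55.3 kcal/mol reaction energy between the minima at the two ends of the path, in electronic energy at ωB97M-V/def2-TZVP//B3LYP-D3(BJ)/def2-SVP in the gas phase.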